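A: Start with the groups on the reacting atoms in `CC(=O)O[C@H]1C[C@H:6]2[C:8](=O)[O:1][C@@H:7]1[CH:3]=[CH:9]2>>O=[C:8]=[O:1].CC(=O)O[C@H]1C[CH:6]=[CH:9][CH:3]=[CH:7]1`. C8 bears a carbonyl oxygen and is bonded to C6 and to the ring oxygen O1, and O1 is bonded to C7. So a lactone bridge spans C6 and C7. C7 also carries C3 and C6 carries C9, with a double bond between C3 and C9. The neighbour of C7 on the saturated side bears the acetoxy group, and the neighbour of C6 is a methylene.

B: And what leaves?

A: C6-C8 breaks and C7-O1 breaks. O1-C8 rises to a double bond and C9-C3 drops to a single bond. C6-C9 rises to a double bond, and C3-C7 rises to a double bond as well. As drawn, from left to right, this step is a retro-Diels-Alder loss of carbon dioxide from the bicyclic adduct of a 2-pyrone and an alkene.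

B: What would one guess from the structures alone?

A: The forecaster expected the loss of carbon dioxide to be relatively easy, because that molecule would leave as a very stable fragment. The acetoxy group should stay a spectator with a marginal effect on the barrier. For the energy, it reasoned that trading a bicyclic ester for carbon dioxide and a conjugated diene should bring a clear but moderate gain.

B: How high is the barrier in the calculation?

A: Unless something else is named, an energy here is an electronic energy at ωB97M-V/def2-TZVP on geometries from B3LYP-D3(BJ)/def2-SVP in the gas phase and a barrier is counted from the reactant at its lowest located minimum. The calculation finds a barrier that comes to 40.2 kcal/mol above the reactant at its lowest located minimum, in electronic energy at ωB97M-V/def2-TZVP//B3LYP-D3(BJ)/def2-SVP in the gas phase. The blind forecast of 33.0 kcal/mol for the barrier in electronic energy above the reactant at its lowest located minimum at ωB97M-V/def2-TZVP//B3LYP-D3(BJ)/def2-SVP in the gas phase proved 7.2 kcal/mol too low.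

B: Does that number depend on the kind of energy?

A: Zero-point energy is the vibrational energy that a molecule keeps even in its lowest state. With that term included, the step has a barrier that comes to 37.5 kcal/mol above the reactant at its lowest located minimum, in electronic energy with zero-point energy at ωB97M-V/def2-TZVP//B3LYP-D3(BJ)/def2-SVP in the gas phase. Next comes a barrier that comes to 37.9 kcal/mol above the reactant at its lowest located minimum, in enthalpy at ωB97M-V/def2-TZVP//B3LYP-D3(BJ)/def2-SVP in the gas phase. Free energy brings a barrier that comes to 37.0 kcal/mol above the reactant at its lowest located minimum, in free energy (harmonic, 1 M) at ωB97M-V/def2-TZVP//B3LYP-D3(BJ)/def2-SVP in the gas phase.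

B: And the low modes?

A: Their other treatment gives a barrier that comes to 37.1 kcal/mol above the reactant at its lowest located minimum, in free energy (low modes after Grimme, 1 M) at ωB97M-V/def2-TZVP//B3LYP-D3(BJ)/def2-SVP in the gas phase.

B: Same geometries, other functionals?

A: On the geometries optimised at B3LYP-D3(BJ)/def2-SVP, the saddle point's and those of the minima on both sides, the barrier in electronic energy above the reactant at its lowest located minimum in the gas phase comes to 33.1 kcal/mol at B3LYP-D3(BJ)/def2-SVP, 38.4 kcal/mol at PBE0-D3(BJ)/def2-SVP, 37.7 kcal/mol at ωB97X-D/6-311+G(d,p), 40.5 kcal/mol at ωB97X-D/def2-SVP and 40.2 kcal/mol at ωB97M-V/def2-TZVP.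

B: And a continuum solvent?

A: At B3LYP-D3(BJ)/def2-SVP, in electronic energy, a conductor-like polarizable continuum model of acetonitrile in place of the gas phase lowers the barrier, counted from the reactant at its lowest located minimum, by 1.5 kcal/mol. Turning to the other solvent, at B3LYP-D3(BJ)/def2-SVP, in electronic energy, a conductor-like polarizable continuum model of toluene in place of the gas phase moves the barrier, counted from the reactant at its lowest located minimum, by 0.7 kcal/mol: the two values count as about the same.

B: Where does the step lead?

A: The path shows a -7.2 kcal/mol reaction energy between the minima at the two ends of the path, in electronic energy at ωB97M-V/def2-TZVP//B3LYP-D3(BJ)/def2-SVP in the gas phase. The step has a -2.3 kcal/mol reaction energy between the separate, relaxed molecules of the two sides, in electronic energy at ωB97M-V/def2-TZVP//B3LYP-D3(BJ)/def2-SVP in the gas phase. The blind forecast of -14.0 kcal/mol for the reaction energy in electronic energy between the separate, relaxed molecules of the two sides at ωB97M-V/def2-TZVP//B3LYP-D3(BJ)/def2-SVP in the gas phase proved 11.7 kcal/mol too low.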